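What could the forecaster see? The structures, the bonds that change, the level and the medium. What could it not see? Any number of the calculation. I begin where it began, at the drawing.

The step as drawn: `[CH2:8]=[CH:9][CH:6]=[CH2:7].CN(C)C(=O)C[CH:5]=[O:2]>>CN(C)C(=O)C[C@@H:5]1[CH2:8][CH:9]=[CH:6][CH2:7][O:2]1`.

The step drawn here, read from left to right, is a hetero-Diels-Alder reaction of a diene with a heterodienophile.

Partner A is `[CH2:8]=[CH:9][CH:6]=[CH2:7]`, which bears C6, C7, C8 and C9, and partner B is `CN(C)C(=O)C[CH:5]=[O:2]`, which bears O2 and C5.

I read the labels with care. C8 and C7 are the two ends of the four-carbon chain of partner A. C9 and C6 sit inside that chain. C5 is the aldehyde carbon of partner B, and O2 is its oxygen. A methylene joins C5 to the dimethylamide group. C8-C5 forms. C7-O2 forms. A ring of six atoms closes: C5, C8, C9, C6, C7 and O2. C9-C6 rises to a double bond. C8-C9 drops to a single bond. C6-C7 drops to a single bond. C5-O2 drops to a single bond.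

Now the forecaster's reasoning. It reasoned that C5 would be the electrophilic end of the carbonyl. It expected C8 to reach C5 first. The forecaster thought O2 should trail in its bond to C7. It expected the forming C7-O2 distance to be clearly longer than C8-C5. The forecaster judged that the transition state should be neither very early nor very late. The forecaster thought the amide group should make the carbonyl somewhat more electrophilic than a plain alkyl aldehyde. It reasoned that this should lower the barrier modestly. It also reasoned that the barrier should stay noticeably higher than for all-carbon partners.

Time to open the calculation. I take the geometry first.

The saddle point shows C8-C5 at 2.04 Å at the transition state. The forecast of 2.08 Å for C8-C5 is 0.04 Å longer than the calculated value and counts as a hit. Now the oxygen end: the optimised structure has C7-O2 at 2.06 Å. The forecast of 2.30 Å for C7-O2 is 0.24 Å longer than the calculated value. The finished ring carries C8-C5 at 1.53 Å at the product end of the path and C7-O2 at 1.41 Å.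

How far along are the bonds at the saddle point? By bond order is meant the Wiberg bond order in the IAO basis, by charge the IAO charge, at B3LYP-D3(BJ)/def2-SVP. The two new bonds stand at a C8-C5 bond order of 0.48 at the transition state and a C7-O2 bond order of 0.34. Along the old chain I read a C8-C9 bond order of 1.42, a C9-C6 bond order of 1.41 and a C6-C7 bond order of 1.48. The carbonyl shows a C5-O2 bond order of 1.43. Now the two new bonds as progress along their change. C8-C5 stands at 48% of its change in bond order, and C7-O2 stands at 36% of its change in bond order. On average the two forming bonds stand at 42% of their change in bond order. I also write down a synchronicity of 0.85 at the transition state. The blind forecast that the transition state would be central holds: this is a central transition state.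

Does charge pass between the partners? Partner A has given up 0.22 e of charge at the transition state, and partner B has taken up 0.22 e of charge at the transition state.

I turn to energy. Unless the sentence names something else, read every energy as electronic energy at ωB97M-V/def2-TZVP on geometries from B3LYP-D3(BJ)/def2-SVP in the gas phase and every barrier as measured from the separated molecules. The whole step comes with a -28.3 kcal/mol reaction energy between the separate, relaxed molecules of the two sides, in electronic energy at ωB97M-V/def2-TZVP//B3LYP-D3(BJ)/def2-SVP in the gas phase.

Next I split the climb into its parts. The 26.2 kcal/mol of electronic energy to distort partner A, the 17.0 kcal/mol of electronic energy to distort partner B and the electronic interaction energy of -26.0 kcal/mol between them add up to the barrier of 17.2 kcal/mol in electronic energy above the separated molecules at B3LYP-D3(BJ)/def2-SVP in the gas phase.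

One number remains. The step has a barrier of 23.7 kcal/mol above the separated molecules, in electronic energy at ωB97M-V/def2-TZVP//B3LYP-D3(BJ)/def2-SVP in the gas phase. The blind forecast of 24.0 kcal/mol for the barrier in electronic energy above the separated molecules at ωB97M-V/def2-TZVP//B3LYP-D3(BJ)/def2-SVP in the gas phase lies 0.3 kcal/mol over the calculated value and counts as a hit.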